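Which number do I quote as "the barrier" of this step, when one saddle point seems to carry several?

Start with the two molecules and what sits on their reacting atoms. Look at the step as drawn: `COC(=O)[C:3](C)=[N+:9]=[N-:8].COCC[C:4]#[CH:7]>>COCC[C:4]1=[CH:7][N:8]=[N:9][C@:3]1(C)C(=O)OC`. On the left, C3 carries a methyl group and a methyl ester group, and it is bonded to N9, which is bonded to the terminal N8. In the alkyne, C4 carries a chain of two methylene groups ending in a methoxy group, and C7 at the other end carries a hydrogen. On the right, C3 still holds its methyl and ester groups. C3-C4 forms and N8-C7 forms, so a ring of five atoms closes: C3, C4, C7, N8 and N9. C3-N9 drops to a single bond, and C4-C7 drops to a double bond.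

As drawn, from left to right, this step is a 1,3-dipolar cycloaddition of a diazo compound to an alkyne.

So what is open? How high is the saddle point between these molecules and that ring? What happens to that height when the kind of energy changes? And where does the step end?

To fix the terms, what follows is electronic energy at ωB97M-V/def2-TZVP on geometries from B3LYP-D3(BJ)/def2-SVP in the gas phase, with each barrier counted from the separated molecules, wherever nothing else is named. The bare electronic energy gives an 18.7 kcal/mol barrier in electronic energy above the separated molecules at ωB97M-V/def2-TZVP//B3LYP-D3(BJ)/def2-SVP in the gas phase.

Zero-point energy is the next kind to take in, and with it the step has a 20.2 kcal/mol barrier in electronic energy with zero-point energy above the separated molecules at ωB97M-V/def2-TZVP//B3LYP-D3(BJ)/def2-SVP in the gas phase. At B3LYP-D3(BJ)/def2-SVP in the gas phase, electronic energy with zero-point energy in place of electronic energy raises the barrier, counted from the separated molecules, by 1.5 kcal/mol.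

Now enthalpy. The enthalpy of activation is the enthalpy of the transition state minus the enthalpy of the reactants, and it takes in zero-point energy, thermal vibrational energy and the pressure-volume term. For this step the calculation finds a 19.4 kcal/mol barrier in enthalpy above the separated molecules at ωB97M-V/def2-TZVP//B3LYP-D3(BJ)/def2-SVP in the gas phase. At B3LYP-D3(BJ)/def2-SVP in the gas phase, enthalpy in place of electronic energy moves the barrier, counted from the separated molecules, by 0.7 kcal/mol: the two values count as about the same.

Free energy comes next, with a 34.8 kcal/mol barrier in free energy (harmonic, 1 atm) above the separated molecules at ωB97M-V/def2-TZVP//B3LYP-D3(BJ)/def2-SVP in the gas phase. At B3LYP-D3(BJ)/def2-SVP in the gas phase, free energy (harmonic, 1 atm) in place of electronic energy raises the barrier, counted from the separated molecules, by 16.1 kcal/mol. The low modes are the next thing to vary: treated after Grimme, they give a 34.9 kcal/mol barrier in free energy (low modes after Grimme, 1 atm) above the separated molecules at ωB97M-V/def2-TZVP//B3LYP-D3(BJ)/def2-SVP in the gas phase.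

The standard state is the last thing to vary, and the harmonic treatment then has a 32.9 kcal/mol barrier in free energy (harmonic, 1 M) above the separated molecules at ωB97M-V/def2-TZVP//B3LYP-D3(BJ)/def2-SVP in the gas phase. The treatment after Grimme, in that standard state, has a 33.0 kcal/mol barrier in free energy (low modes after Grimme, 1 M) above the separated molecules at ωB97M-V/def2-TZVP//B3LYP-D3(BJ)/def2-SVP in the gas phase. Each of these numbers belongs to the one saddle point, and each goes with its own kind of energy.

And where does the step lead?

The path has a -40.0 kcal/mol reaction energy in electronic energy between the minima at the two ends of the path at B3LYP-D3(BJ)/def2-SVP in the gas phase.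

The step shows a -44.5 kcal/mol reaction energy in electronic energy between the minima at the two ends of the path at ωB97M-V/def2-TZVP//B3LYP-D3(BJ)/def2-SVP in the gas phase.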